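`CO[C:2](=[CH2:8])[N-:6][N+:3]#[C:5]c1ccc(Br)cc1`

C5 carries a para-bromophenyl group and is triply bonded to N3, which bears a formal positive charge. N3 is joined to N6, which bears a formal negative charge, and N6 is joined to C2. C2 carries a methoxy group and a double bond to C8, a terminal methylene carbon. The reaction as drawn is `CO[C:2](=[CH2:8])[N-:6][N+:3]#[C:5]c1ccc(Br)cc1>>CO[C:2]1=[N:6][N:3]=[C:5](c2ccc(Br)cc2)[CH2:8]1`. As drawn, from left to right, this step is a 1,5-electrocyclisation of an N-vinyl nitrile imine. The new bond C5-C8 forms and closes a five-membered ring of C2, N6, N3, C5 and C8. In the drawn product, C5-N3 drops to a double bond, C2-C8 drops to a single bond and N6-C2 rises to a double bond. How close do C5 and C8 come at the transition state, and how far has the new bond come there? What has happened meanwhile in the other bonds of the ring? Do the charges on the two carbons of the new bond shift on the way?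

For these questions, the charges are IAO charges and the bond orders are of Wiberg's kind, in the IAO basis, at B3LYP-D3(BJ)/def2-SVP. The optimised saddle point has C5-C8 at 2.50 Å at the transition state, set against C5-C8 at 1.51 Å at the product end of the path. The new bond has a bond order of 0.29 for C5-C8 at the transition state, and C5-C8 has made 24% of its change in bond order. The transition state is early. The path runs in one stage. Around C2, the saddle point has a bond order of 1.24 for N6-C2 at the transition state and a bond order of 1.49 for C2-C8. Around N3, it has a bond order of 2.00 for C5-N3 and a bond order of 1.36 for N6-N3. On the matter of charge, the path begins with C5 with a charge of 0.06 e at the reactant end of the path and C8 with a charge of -0.44 e. Set beside these stand C5 with a charge of 0.04 e at the transition state and C8 with a charge of -0.43 e.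

How high is the climb to this point, and where does the step end? Unless something else is named, barriers are counted from the reactant at its lowest located minimum and given in electronic energy, in the gas phase, at ωB97M-V/def2-TZVP//B3LYP-D3(BJ)/def2-SVP. The calculation gives a barrier of 12.1 kcal/mol at ωB97M-V/def2-TZVP//B3LYP-D3(BJ)/def2-SVP in the gas phase, in electronic energy, above the reactant at its lowest located minimum. Closing the ring comes with a -55.9 kcal/mol reaction energy at ωB97M-V/def2-TZVP//B3LYP-D3(BJ)/def2-SVP in the gas phase, in electronic energy, between the reactant and the product, each at its lowest located minimum.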